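On the left of `C[C:2]1=[CH:8][CH2:7][CH2:6][CH:4]=[C:3]1c1ccoc1.[CH2:9]=[CH2:1]>>C[c:2]1[cH:8][cH:7][cH:6][cH:4][c:3]1-c1ccoc1.[CH3:9][CH3:1]`, two neighbouring methylene carbons, C7 and C6, sit in a six-membered ring, and each has a ring carbon bearing one hydrogen as its other neighbour: C8 next to C7, C4 next to C6. As drawn, from left to right, this step is a transfer of two hydrogens from a dihydroarene to an alkene, drawn as one step. Beyond those neighbours, C8 is double-bonded to C2, which carries a methyl group, and C4 is double-bonded to C3, which carries a furan ring through the carbon beta to the furan oxygen; C2 and C3 are joined by a single bond. The alkene is ethene, with C9 and C1 as its two methylene ends and only hydrogen on them. C7-H7 breaks and H7-C9 forms; C6-H6 breaks and H6-C1 forms. C9-C1 drops to a single bond, and the alkene becomes ethane, with three hydrogens on each of C9 and C1. The six-membered ring becomes a benzene ring in which C7 and C6 each bear one hydrogen; C7-C6 gains double-bond character, as do C7-C8, C6-C4 and C3-C2. On geometries from B3LYP-D3(BJ)/def2-SVP throughout: electronic energies in the gas phase, with barriers from the separated molecules. Between B3LYP-D3(BJ)/def2-SVP and B3LYP-D3(BJ)/def2-TZVP this step's barrier moves by +4.2 kcal/mol: from 23.9 kcal/mol to 28.1 kcal/mol. That move has a median of +4.1 kcal/mol in its class (50 steps computed alike) and runs from +3.5 kcal/mol to +4.9 kcal/mol in eight of ten: this step lies inside that span. Take what B3LYP-D3(BJ)/def2-SVP gives for the barrier of a next step computed alike, add the class's median, and the result estimates the B3LYP-D3(BJ)/def2-TZVP barrier within an allowance of 0.8 kcal/mol: eight of ten or more of the steps counted came within the allowance. Left as it stands, this step's 23.9 kcal/mol at B3LYP-D3(BJ)/def2-SVP lies 4.2 kcal/mol from its barrier at B3LYP-D3(BJ)/def2-TZVP; the class's median added gives a sum of 28.0 kcal/mol, 0.1 kcal/mol away: within the allowance. This step belongs to the 50 steps counted. This step's barrier is better taken from ωB97M-V/def2-TZVP, which on the same geometries gives 35.6 kcal/mol.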